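`FC(F)(F)[C:8]1=[C:6](Cl)[C:4](=[O:5])[C:2](=[O:9])[O:10]1`

The bonds that have to go are O10-C2 and C2-C4, and both belong to one carbon, C2, in this step as drawn: `FC(F)(F)[C:8]1=[C:6](Cl)[C:4](=[O:5])[C:2](=[O:9])[O:10]1>>[O+:9]#[C-:2].FC(F)(F)[C:8](=[O:10])[C:6](Cl)=[C:4]=[O:5]`. As drawn, from left to right, this step is a loss of carbon monoxide from a furan-2,3-dione to an alpha-oxoketene.

The reactant `[O:9]=[C:2]1[O:10][C:8](C(F)(F)F)=[C:6](Cl)[C:4]1=[O:5]` is a five-membered ring. Walking round it from the oxygen, the ring atoms are O10, C2, C4, C6 and C8, and C8 closes back onto O10. C2 carries O9 as a carbonyl oxygen and is bonded to O10, so C2 is the carbonyl carbon of a ring ester. C4, next door, carries O5 as a second carbonyl oxygen, which puts two carbonyl groups side by side on C2 and C4. C6 and C8 are joined by the ring's double bond. C6 carries a chlorine atom, and C8 carries a trifluoromethyl group as well as O10.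

Now the bookkeeping, bond by bond. O10-C2 breaks and C2-C4 breaks, and that frees C2 with O9 from the ring as carbon monoxide, `[C-:2]#[O+:9]`. C2-O9 goes from the double bond of the ring to the triple bond drawn in that small molecule. What remains is an open chain, `[O:5]=[C:4]=[C:6](Cl)[C:8](=[O:10])C(F)(F)F`. In it O10 stays on C8, and O10-C8 rises to a double bond, so C8 becomes a ketone carbon holding the trifluoromethyl group. C6-C8 drops to a single bond. C4-C6 rises to a double bond. C4-O5 is drawn double on both sides, so C6, C4 and O5 make up the ketene unit, with the chlorine atom still on C6.

No new connection appears between atoms that were apart in the reactant: every bond that changes its order joins atoms already bonded there. The chlorine atom and the trifluoromethyl group keep their own bonds throughout. They stand next to the reacting bonds, and each of the two breaking bonds has one of these substituted carbons just beyond it: C8 beyond O10, C6 beyond C4. One molecule goes in and two come out. The path was followed from the saddle point down to both ends, and the question for this step is how far O10-C2 and C2-C4 have come at that point.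

At B3LYP-D3(BJ)/def2-SVP in the gas phase: electronic energies, counted from the minimum at the reactant end of the path; a bond's progress is the share made of its change in Wiberg bond order between the path's two ends. The barrier comes to 27.6 kcal/mol, the reaction energy to +18.4 kcal/mol. At the saddle point O10-C2 measures 2.17 Å (bond order 0.18) and C2-C4 measures 2.06 Å (bond order 0.36). The 158 steps of its class, computed alike, have a median of 69% for how far the two breaking bonds have come at the saddle point, and eight of ten lie between 65% and 74%; here it is 70% on the mean: this step lies inside that span. Of these steps the half with a reaction energy of +18.8 kcal/mol or under has its saddle points at a median of 67%, the other half at 72%: in this class the bonds have come less far at the saddle points of the less uphill steps; this step is of the less uphill half. Beside two other classes computed alike, from the most downhill on, each with its median reaction energy and the median of how far the bonds have come at its saddle points: 67 steps of the kind an allylboration of an aldehyde: -36.4 kcal/mol, 38%; 195 steps of the kind a rearrangement of an isocyanide to a nitrile: -19.3 kcal/mol, 61%; this step's own class, 158 steps: +18.8 kcal/mol, 69%. In 78 of every 100 steps of this step's class the bond that stands in O10-C2's place is further along at the saddle point than the one in C2-C4's, in 0 the other way round; in 22 the two are level or no call can be made; in this step O10-C2 is the further along. A next step of this step's class has 5 points to allow for around the class's median: eight of ten or more of its steps keep within that; less far the less uphill that next step is.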